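Bonds to make in `[CH2:3]=[CH:1][CH:5]=[O:9].CCO[CH:4]=[C:2](C)C>>CCO[C@H:4]1[O:9][CH:5]=[CH:1][CH2:3][C:2]1(C)C`: C3-C2 forms and O9-C4 forms. Drawn orders shift elsewhere: C3-C1 drops to a single bond, C5-O9 drops to a single bond, C2-C4 drops to a single bond, and C1-C5 rises to a double bond. Reading the partners: in `[CH2:3]=[CH:1][CH:5]=[O:9]` the atoms C3, C1, C5 and O9 run in a chain, with a methylene end at C3 and the oxygen at the other end. In `CCO[CH:4]=[C:2](C)C` the double bond joins C4, which carries the ethoxy group, to C2, which carries two methyl groups. The ring of `CCO[C@H:4]1[O:9][CH:5]=[CH:1][CH2:3][C:2]1(C)C` holds six atoms: O9, C5, C1, C3, C2 and C4.

As drawn, from left to right, this step is a hetero-Diels-Alder reaction of a heterodiene with an alkene. The transition state is exo, taking the ethoxy group as the reference, and its reacting atoms form a ring of six atoms.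

How high is that saddle point? Which kind of energy goes with the height, and from which zero is it counted? One saddle point carries several correct numbers, and these notes keep them apart.

For the baseline, unless the sentence names something else, read every energy as electronic energy at ωB97M-V/def2-TZVP on geometries from B3LYP-D3(BJ)/def2-SVP in the gas phase and every barrier as measured from the separated molecules. On that footing the step has a barrier that comes to 17.1 kcal/mol in electronic energy above the separated molecules at ωB97M-V/def2-TZVP//B3LYP-D3(BJ)/def2-SVP in the gas phase. Zero-point energy is the next stop, with a barrier that comes to 19.4 kcal/mol in electronic energy with zero-point energy above the separated molecules at ωB97M-V/def2-TZVP//B3LYP-D3(BJ)/def2-SVP in the gas phase. Enthalpy comes after that, with a barrier that comes to 18.4 kcal/mol in enthalpy above the separated molecules at ωB97M-V/def2-TZVP//B3LYP-D3(BJ)/def2-SVP in the gas phase.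

The free energy of activation is the difference in free energy between the saddle point and the chosen starting point, at a stated temperature and standard state. The harmonic treatment comes out as a barrier that comes to 33.1 kcal/mol in free energy (harmonic, 1 atm) above the separated molecules at ωB97M-V/def2-TZVP//B3LYP-D3(BJ)/def2-SVP in the gas phase. The low-mode treatment brings a barrier that comes to 33.1 kcal/mol in free energy (low modes after Grimme, 1 atm) above the separated molecules at ωB97M-V/def2-TZVP//B3LYP-D3(BJ)/def2-SVP in the gas phase. The switch of standard state brings a barrier that comes to 31.2 kcal/mol in free energy (low modes after Grimme, 1 M) above the separated molecules at ωB97M-V/def2-TZVP//B3LYP-D3(BJ)/def2-SVP in the gas phase.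

All of that starts from the separated molecules. What about the other zero, the complex that the two partners form, which is the minimum at the reactant end of the path? The same saddle point shows a barrier that comes to 20.4 kcal/mol in electronic energy above the complex of the two partners at ωB97M-V/def2-TZVP//B3LYP-D3(BJ)/def2-SVP in the gas phase. For the low-mode free energy at that zero, the step has a barrier that comes to 24.1 kcal/mol in free energy (low modes after Grimme, 1 atm) above the complex of the two partners at ωB97M-V/def2-TZVP//B3LYP-D3(BJ)/def2-SVP in the gas phase.

How far apart do the two zeros lie? Counted from the complex of the two partners the barrier in electronic energy at B3LYP-D3(BJ)/def2-SVP in the gas phase is 6.1 kcal/mol higher than counted from the separated molecules. One caution: in a basis of this size each partner borrows the other's basis functions once the two are close, which lowers the complex and the transition state by a few kcal/mol against the separated molecules (basis-set superposition).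

Where does the step lead? The step shows a -32.7 kcal/mol reaction energy in electronic energy between the minima at the two ends of the path at ωB97M-V/def2-TZVP//B3LYP-D3(BJ)/def2-SVP in the gas phase. It also shows a -28.5 kcal/mol reaction energy in electronic energy between the minima at the two ends of the path at B3LYP-D3(BJ)/def2-SVP in the gas phase.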